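`C[Si](C)(C)[C@:5]1(C)[CH:7]=[CH:9][C:4]1=O`

Let us start with what has to be made and broken. The bond that has to break is C4-C5, and we write the whole step on the board: `C[Si](C)(C)[C@:5]1(C)[CH:7]=[CH:9][C:4]1=O>>C[Si](C)(C)/[C:5](C)=[CH:7]\[CH:9]=[C:4]=O`. As drawn, from left to right, this step is an electrocyclic ring opening of a cyclobutenone to a vinylketene.

Let us read the left side. The reactant carries a four-membered ring. One ring carbon holds the carbonyl oxygen, and its neighbour in the ring holds a methyl group and a trimethylsilyl group. By label, the carbonyl carbon is C4 and the carbon with the two groups is C5; C7 and C9 each carry one hydrogen and share the ring double bond.

Now the right side. C7-C5 rises to a double bond, C9-C7 drops to a single bond, and C4-C9 rises to a double bond. That leaves C4 with two double bonds, one to C9 and one to the oxygen. No atom gains a new neighbour across the arrow, and the methyl and trimethylsilyl groups stay on C5. The four carbons C5, C7, C9 and C4 now form an open chain. The bond to watch is C4-C5, and the open matters are what its breaking costs and where along the path the transition state comes.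

Before any numbers, the conventions: what follows is electronic energy at B3LYP-D3(BJ)/def2-SVP in the gas phase wherever nothing else is named, with each barrier counted from the minimum at the reactant end of the path. Bond orders are Wiberg bond orders in the IAO basis. The path runs in one stage.

We look at C4-C5 in the calculation: 50% into the stretch of the path in which the bonds change, the electronic energy at B3LYP-D3(BJ)/def2-SVP in the gas phase stands at 20.1 kcal/mol above the minimum at the reactant end of the path; C4-C5 is 2.06 Å long (bond order 0.49). At what point of the stretch does C4-C5 reach the midpoint of its change? C4-C5 reaches half of its change at 51% of the stretch of the path in which the bonds change. Where does the transition state lie? The transition state comes at 57% of that stretch. How high does the path stand there? The optimised transition state has a barrier in electronic energy above the minimum at the reactant end of the path at B3LYP-D3(BJ)/def2-SVP in the gas phase that comes to 20.5 kcal/mol. Beside it stands a barrier in electronic energy above the minimum at the reactant end of the path at ωB97M-V/def2-TZVP//B3LYP-D3(BJ)/def2-SVP in the gas phase that comes to 23.6 kcal/mol. And how far has the bond change come at that point? Judged by how far the bond change has come at the transition state, 58% (under 40% early, over 60% late), the transition state is central; the per cent of the stretch says where it lies on the way, which is another measure.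

Now we go on past the transition state. The bond to look at is again C4-C5: 98% into the stretch of the path in which the bonds change, the electronic energy at B3LYP-D3(BJ)/def2-SVP in the gas phase stands at 11.8 kcal/mol above the minimum at the reactant end of the path; C4-C5 is 2.54 Å long (bond order 0.11). At 98% of that stretch the path is not yet at its end: the energy there lies 14.6 kcal/mol above the minimum at the product end of the path. The calculation gives a -2.8 kcal/mol reaction energy in electronic energy between the minima at the two ends of the path at B3LYP-D3(BJ)/def2-SVP in the gas phase.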